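`C[C:1]([CH3:5])=[C:9](C)[CH-:10][N+:6]#[C:4]C#N>>C[C:1](=[CH2:5])/[C:9](C)=[CH:10]\[N:6]=[CH:4]\C#N`

`C[C:1]([CH3:5])=[C:9](C)[CH-:10][N+:6]#[C:4]c1ccc(C#N)cc1>>C[C:1](=[CH2:5])/[C:9](C)=[CH:10]\[N:6]=[CH:4]\c1ccc(C#N)cc1`

As drawn, from left to right, either reaction is a [1,6] shift of hydrogen from a methyl group, cis to the dipole on the far carbon of the vinyl group, to the nitrile carbon of a C-vinyl nitrile ylide, giving a 2-azatriene.

What stays the same in both reactions is the skeleton and the bonds that change. In each reactant C1 carries two methyl groups, one of them C5, which holds H5, and a double bond joins C1 to C9. C9 carries a methyl group of its own and is bonded to C10. C10 bears one hydrogen and the formal negative charge. It is bonded to N6, which bears the formal positive charge, and N6 is triply bonded to C4. In both members H5-C4 forms and H5-C5 breaks. C5-C1 rises to a double bond, C9-C10 rises to a double bond, and C1-C9 drops to a single bond. The triple bond between N6 and C4 is drawn as a double bond in the product. The one group that differs sits on C4, an atom that gains a bond in this step, the one to H5. In the cyano member a cyano group stands on C4, bonded through its carbon. In the 4-cyanophenyl member a benzene ring stands on C4, with a cyano group on the ring carbon opposite the point of attachment. Each product is a neutral open chain in which three double bonds alternate with single bonds along C5, C1, C9, C10, N6 and C4, and C4 holds the former H5 and its group.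

All barriers here come from one level, B3LYP-D3(BJ)/def2-SVP, in the gas phase; both kinds of energy rest on the geometries computed at B3LYP-D3(BJ)/def2-SVP, and the harmonic frequencies are computed there too; either member's barrier starts from the reactant at its lowest located minimum; no lower barrier is named where the two lie within 1.0 kcal/mol; for the free energies every molecule counts as an ideal gas at 1 atm and 298.15 K. In electronic energy the calculation gives 13.9 kcal/mol for the cyano member and 11.4 kcal/mol for the 4-cyanophenyl member: the 4-cyanophenyl member has the lower barrier, by 2.5 kcal/mol. In free energy the barrier is 13.5 kcal/mol for the cyano member and 11.5 kcal/mol for the 4-cyanophenyl member; the 4-cyanophenyl member's is the lower by 2.0 kcal/mol. The change from electronic energy to free energy moves the cyano member's barrier by -0.4 kcal/mol and the 4-cyanophenyl member's by +0.1 kcal/mol; the gap between the two, counted as the 4-cyanophenyl member's barrier less the cyano member's, changes from -2.5 kcal/mol to -2.0 kcal/mol, by 0.5 kcal/mol. Among 123 counted pairs that 113 reactions of the class form, a single barrier moves by a median of 0.7 kcal/mol, the gap of a pair by a median of 0.3 kcal/mol, signs left aside; eight of ten gaps stay within 0.8 kcal/mol; of the 40 pairs with a called gap in electronic energy the order is the same in free energy for 30, the other way round for none and too close to call for 10; this pair is one of those counted. As for a further pair of this class, the gap in electronic energy carries over to free energy as it is, within 0.8 kcal/mol in eight cases of ten; the barriers themselves move at least twice as far: 0.7 kcal/mol in the median against 0.3 kcal/mol; these numbers leave aside how near the harmonic treatment comes to the truth. This pair's gap moves by 0.5 kcal/mol, within the allowance of 0.8 kcal/mol; the order of the two holds, with the 4-cyanophenyl member the lower in electronic energy as in free energy.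

How often such an estimate holds was counted on some computed cases of the class; for further cases it may hold less often.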